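`C[C:3]1(C)[O:1][CH:9]=[C:2]1c1cccc([N+](=O)[O-])c1`

The bonds to be made and broken between O1, C2, C3 and C9 stand in the drawn reaction `C[C:3]1(C)[O:1][CH:9]=[C:2]1c1cccc([N+](=O)[O-])c1>>C[C:3](C)=[C:2](c1cccc([N+](=O)[O-])c1)[CH:9]=[O:1]`. As drawn, from left to right, this step is a four-electron ring opening of a 2H-oxete.

The reactant is a four-membered ring of O1, C3, C2 and C9, in which O1 is the ring oxygen and C9-C2 is the one double bond of the ring. C3 carries two methyl groups. C2 carries a phenyl ring with a nitro group in the meta position, and C9 carries one hydrogen.

The one bond that has to be broken is O1-C3, the link between the ring oxygen and the dimethyl-bearing carbon. No bond has to be made between atoms that are apart in the reactant, and reactant and product are isomers. O1-C9 rises to a double bond, which makes C9 the carbonyl carbon of an aldehyde. C2-C3 rises to a double bond, and C9-C2 drops to a single bond.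

The product is an open chain. O1 is bonded to C9 alone, and C3 is bonded to C2 and its two methyl carbons. C2 stands at the branch point of the chain, joined to the aldehyde carbon C9, to the aryl group and to C3.

Every barrier is taken from the reactant at its lowest located minimum; all barriers rest on electronic energies from B3LYP-D3(BJ)/def2-SVP; the structures are the gas-phase ones throughout, and a solvent model is laid on them in single-point calculations. In the gas phase this step's barrier is 24.0 kcal/mol; in a conductor-like polarizable continuum model of toluene it is 22.9 kcal/mol: the change of medium shifts the barrier by -1.1 kcal/mol. In the class as counted, 318 steps, the shifts centre on a median of -0.9 kcal/mol, with eight of ten inside -1.3 kcal/mol to -0.4 kcal/mol; this step, itself counted, lies within that span. Turning to a further step of this class, the barrier in the conductor-like model of toluene is estimated as the one in the gas phase less 0.9 kcal/mol; that estimate has a margin of 0.5 kcal/mol (so far does the span reach from its median); the margin tells how well the one medium's barrier can stand in for the other's, nothing on the continuum model's accuracy; with 0.5 kcal/mol of margin on 0.9 kcal/mol, eight cases of ten share the sign of the shift, while its size runs from -1.3 kcal/mol to -0.4 kcal/mol. For the step at hand, 24.0 kcal/mol less 0.9 kcal/mol gives 23.1 kcal/mol; the barrier computed in the conductor-like model of toluene is 22.9 kcal/mol, a distance of 0.2 kcal/mol, inside the margin; the barrier in the gas phase, left as it is, lies 1.1 kcal/mol from the value computed in the conductor-like model of toluene.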